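Notes on the furan plus aldehyde set. Start with the drawn furan, `CO[c:1]1[cH:2][cH:9]o[cH:7]1`: the methoxy group sits on C1, and C1 is bonded to C7 and C2. C7 carries a hydrogen and is bonded to the ring oxygen. C9 also carries a hydrogen and is bonded to the ring oxygen, and its other ring neighbour is C2. The partner is `CCOC(=O)C[CH:3]=[O:4]`: C3 is double bonded to O4, carries a hydrogen, and bears a methylene linked to the ethyl ester group.

The fork comes from which furan carbon meets C3. The endo para path as drawn is `CO[c:1]1[cH:2][cH:9]o[cH:7]1.CCOC(=O)C[CH:3]=[O:4]>>CCOC(=O)C[C@H:3]1[C@@H:9]2O[C@@H:7]([C:1](OC)=[CH:2]2)[O:4]1`. The endo meta path as drawn is `CO[c:1]1[cH:2][cH:9]o[cH:7]1.CCOC(=O)C[CH:3]=[O:4]>>CCOC(=O)C[C@@H:3]1[C@H:7]2O[C@H:9]([CH:2]=[C:1]2OC)[O:4]1`. On the para paths, C9-C3 forms and C7-O4 forms. On the meta paths, C7-C3 forms and C9-O4 forms. In all four, C3-O4 drops to a single bond and C1-C2 rises to a double bond. Each of the two pairings comes as an endo path and an exo path, and the two members of a pair differ in the stereocentres of the product.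

What would one expect from the structures alone? The forecaster reasoned that the methoxy group on C1 would raise the electron density most at C7. It reasoned that C7 should be the nucleophilic furan carbon and that C3 should be the electrophilic end of the carbonyl. The forecaster expected that C7 would pair with C3 and C9 with O4. The para paths would put C7 on the nucleophilic O4 and C3 on the less activated C9, and they should sit noticeably higher. The forecaster judged that the endo approach would press the ester-bearing side chain against the oxygen bridge and the methoxy group, but was mistaken about the bridge: it is the exo approach that puts the chain on the side of the oxygen bridge. On that mistaken picture, it thought that the exo approach would let that chain point away. The forecaster judged that exo would stay below endo within each pair, by a margin that should be smaller than the split between para and meta. The forecaster expected that the barriers would rise in the order exo meta, endo meta, exo para, endo para.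

Energies are given in electronic energy at ωB97M-V/def2-TZVP//B3LYP-D3(BJ)/def2-SVP in the gas phase and a barrier is counted from the separated molecules, unless something else is named. On the four barriers: the blind forecast that the barriers would rise in the order the exo meta path, the endo meta path, the exo para path and the endo para path does not hold: in rising order of the barrier in electronic energy above the separated molecules at ωB97M-V/def2-TZVP//B3LYP-D3(BJ)/def2-SVP in the gas phase: the endo meta path, 15.4 kcal/mol, and the exo meta path, 16.3 kcal/mol, about the same; the endo para path, 21.8 kcal/mol; the exo para path, 23.1 kcal/mol.

Now the saddle points. At each one the reacting atoms form a ring of six atoms, labelled endo on two paths and exo on the other two. For what comes next, by bond order is meant the Wiberg bond order in the IAO basis, by charge the IAO charge, at B3LYP-D3(BJ)/def2-SVP. C9-C3 has made 65% of its change in bond order at the transition state of the endo para path, and C7-O4 has made 40% of its change in bond order. Next, C7-C3 has made 64% of its change in bond order at the transition state of the endo meta path, and C9-O4 has made 37% of its change in bond order. Turning to exo, C9-C3 has made 64% of its change in bond order at the transition state of the exo para path, and C7-O4 has made 40% of its change in bond order. Likewise, C7-C3 has made 68% of its change in bond order at the transition state of the exo meta path, and C9-O4 has made 37% of its change in bond order. In the calculation, the transition state is central in all four paths.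

Then the gaps between paths. Across the two endo paths, the barrier in electronic energy above the separated molecules at ωB97M-V/def2-TZVP//B3LYP-D3(BJ)/def2-SVP in the gas phase of the endo meta path lies 6.4 kcal/mol below that of the endo para path. Across the pairing and the label at once, the barrier in electronic energy above the separated molecules at ωB97M-V/def2-TZVP//B3LYP-D3(BJ)/def2-SVP in the gas phase of the endo meta path lies 7.7 kcal/mol below that of the exo para path. For the two meta paths, the barrier in electronic energy above the separated molecules at ωB97M-V/def2-TZVP//B3LYP-D3(BJ)/def2-SVP in the gas phase of the endo meta path and that of the exo meta path lie 0.9 kcal/mol apart, which counts as about the same. The endo meta path and the exo meta path lie too close to name a winner.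

The furan carbons also carry charges worth noting. The endo para path has a charge of 0.13 e on C7 at the transition state of the endo para path, beside a charge of 0.04 e on C9. The endo meta path has a charge of 0.01 e on C7 at the transition state of the endo meta path, beside a charge of 0.18 e on C9.

A second set of electronic energies exists for the meta pair. The endo meta path has a 13.1 kcal/mol barrier in electronic energy above the separated molecules at B3LYP-D3(BJ)/def2-SVP in the gas phase on the endo meta path. The exo meta path has a 14.1 kcal/mol barrier in electronic energy above the separated molecules at B3LYP-D3(BJ)/def2-SVP in the gas phase on the exo meta path.

Last, the products. The calculation gives a reaction energy on the endo para path of -6.5 kcal/mol in electronic energy between the separate, relaxed molecules of the two sides at ωB97M-V/def2-TZVP//B3LYP-D3(BJ)/def2-SVP in the gas phase. Beside it stands a reaction energy on the endo meta path of -7.7 kcal/mol in electronic energy between the separate, relaxed molecules of the two sides at ωB97M-V/def2-TZVP//B3LYP-D3(BJ)/def2-SVP in the gas phase. For exo there is a reaction energy on the exo para path of -6.0 kcal/mol in electronic energy between the separate, relaxed molecules of the two sides at ωB97M-V/def2-TZVP//B3LYP-D3(BJ)/def2-SVP in the gas phase. The fourth entry is a reaction energy on the exo meta path of -7.1 kcal/mol in electronic energy between the separate, relaxed molecules of the two sides at ωB97M-V/def2-TZVP//B3LYP-D3(BJ)/def2-SVP in the gas phase.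

Does the reaction energy go along with the barrier here?

Among the four paths, in every pair that differs in both, the lower barrier in electronic energy above the separated molecules at ωB97M-V/def2-TZVP//B3LYP-D3(BJ)/def2-SVP in the gas phase goes with the lower reaction energy between the separate, relaxed molecules of the two sides; in two further pairs the barrier differs though the reaction energy does not.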